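Start with the groups around the reacting atoms in this reaction: `CC[N+:9](=[CH2:6])[O-:5].N#C/[CH:8]=[CH:7]/C#N>>CC[N:9]1[CH2:6][C@H:8](C#N)[C@@H:7](C#N)[O:5]1`. On one side you have a methylene end, C6, doubly bonded to N9, and N9 also carries the oxygen O5 and an ethyl group. N9 is drawn with a positive charge and O5 with a negative one. On the other side you have an alkene, C7 and C8, and each of those two carbons bears one cyano group, trans across the double bond. Which bonds must form? Two: C6-C8 and O5-C7. The product `CC[N:9]1[CH2:6][C@H:8](C#N)[C@@H:7](C#N)[O:5]1` has a ring of five atoms: O5, N9, C6, C8 and C7. On the way C6-N9 drops to a single bond, and C8-C7 drops to a single bond as well.

Now the one change. In the second member a cyclopropyl group replaces the ethyl group, as in `[CH2:6]=[N+:9]([O-:5])C1CC1`, and the alkene stays as it was. Where does that group sit? On N9, an atom that gains no new bond itself and stands next to C6 and O5, which do.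

What should such a change do? The forecaster reasoned that a cyclopropyl ring would give up electron density through its bent bonds more readily than an ethyl group would. The alkene with its two cyano groups should draw on that density, so a stronger donor on N9 should help. The forecaster also thought that the tied-back ring would sit no worse near the new bond than a free ethyl chain. It concluded that the cyclopropyl member would have the lower barrier, and that the gap would be small.

Here the level is ωB97M-V/def2-TZVP//B3LYP-D3(BJ)/def2-SVP in the gas phase, energies are told in electronic energy and a barrier is measured from the separated molecules, save where something else is named. Take the direction of the effect: the blind forecast that the cyclopropyl member would have the lower barrier does not hold: the barrier in electronic energy above the separated molecules at ωB97M-V/def2-TZVP//B3LYP-D3(BJ)/def2-SVP in the gas phase for the cyclopropyl member, 5.7 kcal/mol, is higher than that for the ethyl member, 4.6 kcal/mol. The blind forecast of 1.2 kcal/mol for the gap by which the cyclopropyl member would lie below the other, both barriers taken in electronic energy above the separated molecules at ωB97M-V/def2-TZVP//B3LYP-D3(BJ)/def2-SVP in the gas phase, came out 2.3 kcal/mol too large. Going from the ethyl member to the cyclopropyl member, the barrier in electronic energy above the separated molecules at ωB97M-V/def2-TZVP//B3LYP-D3(BJ)/def2-SVP in the gas phase of the cyclopropyl member lies 1.1 kcal/mol above that of the ethyl member.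

You now want to look inside the two transition states. The bond orders are of Wiberg's kind, in the IAO basis and the charges are IAO charges, at B3LYP-D3(BJ)/def2-SVP. The group stands on N9. The atoms to ask about are its neighbours C6 and O5, then their partners C8 and C7, and with them the forming bonds C6-C8 and O5-C7. How far have those bonds come, and what charge sits on those four atoms? The two members are about the same in the mean share of their change in bond order that the two forming bonds have made, the charge on C6, the charge on O5, the charge on C8 and the charge on C7, all at the transition state. And where on the path does the saddle point stand? The transition state is central in both members.

How evenly do the two new bonds change in each member? The synchronicity at the transition state of the ethyl member, 0.93, is larger than that at the transition state of the cyclopropyl member, 0.85.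

Where does the step end? The reaction energy in electronic energy between the separate, relaxed molecules of the two sides at ωB97M-V/def2-TZVP//B3LYP-D3(BJ)/def2-SVP in the gas phase for the ethyl member, -31.6 kcal/mol, and that for the cyclopropyl member, -32.2 kcal/mol, are about the same.

You can set one more pair of barriers beside these. The barrier in electronic energy above the separated molecules at B3LYP-D3(BJ)/def2-SVP in the gas phase for the ethyl member, 0.6 kcal/mol, and that for the cyclopropyl member, 1.5 kcal/mol, are about the same.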